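In `CC(=O)[C:1](C)=[N+:6]=[N-:8].C1COC([C:3]#[N:9])O1>>CC(=O)[C@:1]1(C)[N:6]=[N:8][N:9]=[C:3]1C1OCCO1` you have two bonds to make, C1-C3 and N8-N9, and none drawn to break. Together they close a ring of five atoms: C1, N6, N8, N9 and C3. Along the way C1-N6 drops to a single bond, and the triple bond C3-N9 of the cyano group ends up as a double bond in the ring.

What is varied here? The partner `CC(=O)[C:1](C)=[N+:6]=[N-:8]` stays as it is in both reactions. The change lies in the other molecule. In `C1COC([C:3]#[N:9])O1` C3 carries the 1,3-dioxolan-2-yl group, and in `COC[C:3]#[N:9]` it carries the methoxymethyl group. The group sits on an atom that gains a bond: C3 is one end of C1-C3.

That gives you three questions. What happens to the barrier from one member to the other? What do the two transition states look like? Where does each reaction end?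

Start with the energies. What follows is electronic energy at ωB97M-V/def2-TZVP on geometries from B3LYP-D3(BJ)/def2-SVP in the gas phase, with each barrier counted from the separated molecules, wherever nothing else is named. Now for the barrier itself: from the 1,3-dioxolan-2-yl member to the methoxymethyl member the barrier in electronic energy above the separated molecules at ωB97M-V/def2-TZVP//B3LYP-D3(BJ)/def2-SVP in the gas phase goes up by 2.9 kcal/mol, from 19.1 kcal/mol to 22.0 kcal/mol.

Next, look inside each transition state. The bond orders are of Wiberg's kind, in the IAO basis and the charges are IAO charges, at B3LYP-D3(BJ)/def2-SVP. Where on the path does each member stand at its saddle point? The transition state is early in both members.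

Take C1-C3, the new bond on the atom that carries the group, and then N8-N9, the other new bond. How much of their change in bond order have they made, and how evenly do they run? And what of the charges on C1, N8 and N9? The two members are about the same in the mean share of their change in bond order that the two forming bonds have made, the charge on C1, the charge on N8, the charge on N9 and the synchronicity, all at the transition state.

Now turn to the atom that carries the group. What charge sits on C3 in each member? The charge on C3 at the transition state of the 1,3-dioxolan-2-yl member, 0.03 e, is more negative than that at the transition state of the methoxymethyl member, 0.06 e.

Where does each step end? Each product holds the five-membered ring, with C1 carrying the methyl and acetyl groups and C3 carrying the varied group. For the two products, the reaction energy in electronic energy between the separate, relaxed molecules of the two sides at ωB97M-V/def2-TZVP//B3LYP-D3(BJ)/def2-SVP in the gas phase for the 1,3-dioxolan-2-yl member, -13.5 kcal/mol, is lower than that for the methoxymethyl member, -9.2 kcal/mol.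

Finally, you can set one further pair of barriers beside the pair you met at the start: the barrier in electronic energy above the separated molecules at B3LYP-D3(BJ)/def2-SVP in the gas phase for the methoxymethyl member, 18.4 kcal/mol, is higher than that for the 1,3-dioxolan-2-yl member, 15.3 kcal/mol.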